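`Cc1cc(NCc2ccccn2)n2n[c:3]([CH3:6])[c:5](-[c:10]3[c:1]([F:4])ncc[cH:7]3)[c:2]2[n:8]1`

You are looking at a fused pair of rings with two pyridine rings hanging off it. The five-membered ring shares an edge with a six-membered ring, and a nitrogen sits at one end of that edge. The six-membered ring carries a methyl group and, through an amine nitrogen and a methylene link, the first pyridine. The five-membered ring carries the second pyridine, attached directly by a single bond from C5 to C10. Here it is: `Cc1cc(NCc2ccccn2)n2n[c:3]([CH3:6])[c:5](-[c:10]3[c:1]([F:4])ncc[cH:7]3)[c:2]2[n:8]1`.

The source of both geometries and energies is OrbMol v2, a neural network potential. What moves here? Follow C5-C10, the link between the fused pair and the second pyridine. No bond forms or breaks: this is the passage of two joined aromatic rings through one plane. What flanks that bond? Next to the axis, C3 bears a methyl group, C2 belongs to a fused ring, C1 bears a fluorine and C7 bears a hydrogen.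

Now picture the second pyridine swinging round until both ring systems share one plane. Who then meets whom? In the flat form C3 lines up with C7, and C2 with C1.

That leaves you with questions the drawing cannot settle. How far from the plane do the rings rest? How tight do the two edges get during the passage? Does the link itself stretch on the way? And what does the trip cost?

Take the shape first. The twist of one ring against the other goes from about 55° at the outset to 1° at the top and to about 55° at the finish. At the top the torsion angle C3-C5-C10-C1 comes to -179°.

Turn next to the two edges. On the edge where C3 faces C7, the closest contact at the top is H6···H7 at 2.04 Å. At the top, where C2 meets C1, N8···F4 is down to 2.57 Å. The potential imitates ωB97M-V/def2-TZVPD.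

Your third question concerns the link and its surroundings. C5-C10 runs from 1.47 Å at the outset to 1.48 Å at the top and to 1.47 Å at the finish. The angle C5-C10-C7 goes from 123° through 121° at the top to 123°.

That brings you to the cost. Counting starts at the starting minimum, in gas-phase electronic energy. The passage takes a climb of 8.6 kcal/mol to the saddle point. The path began from a single initial conformer.

Where does the trip end, once the second pyridine has swung through? The end lies at 0.3 kcal/mol against the start, which counts as level. And what about the opposite passage? The passage with C3 facing C1 was not computed.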